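`COC(=O)[N:4]=[N+:8]=[N-:2].O=C[CH:6]=[CH2:1]>>COC(=O)[N:4]1[N:8]=[N:2][C@@H:6](C=O)[CH2:1]1`

`COC(=O)[N:4]=[N+:8]=[N-:2].C[CH:6]=[CH2:1]>>COC(=O)[N:4]1[N:8]=[N:2][C@H:6](C)[CH2:1]1`

One class holds both reactions shown: taken from left to right as drawn, either one is a 1,3-dipolar cycloaddition of an azide to an alkene.

One group is all that changes between the two drawings: the formyl member has a formyl group on C6, where the methyl member has a methyl group. On the left-hand side of each reaction stand two separate molecules. One is the same azide in both, a chain of N4, N8 and N2 with an ester group on N4, a positive formal charge on N8 and a negative formal charge on N2. The other is the alkene, with a double bond between C1 and C6; C1 is the methylene end. On the right-hand side of each stands a single molecule, built on a five-membered ring of N4, N8, N2, C6 and C1. Two bonds are new on that side in both members: N4-C1 and N2-C6. The N4-N8 double bond drops to a single bond, and the C1-C6 double bond drops to a single bond as well. The formal charges on N8 and N2 are gone. The changed group sits directly on C6, an atom whose bonds change: on the left-hand side on an alkene carbon, on the right-hand side on the ring carbon bonded to N2 and C1.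

A difference of 1.0 kcal/mol or less is too close to call; above that, the lower reaction energy is the more negative or less positive one; for both members the reaction energy is taken between the separate, relaxed molecules of the two sides, right-hand side less left-hand side; the level B3LYP-D3(BJ)/def2-SVP and electronic energy are common to the four reaction energies; reactants and products keep their gas-phase structures, and the solvent model is applied to these in a single-point calculation. In the gas phase, -25.8 kcal/mol is computed as the reaction energy of the formyl member, -30.3 kcal/mol as that of the methyl member; the methyl member's reaction energy is the lower of the two, by 4.5 kcal/mol. The formyl member's reaction energy in a conductor-like polarizable continuum model of acetonitrile amounts to -27.0 kcal/mol, the methyl member's to -33.1 kcal/mol; the two differ by 6.1 kcal/mol, with the methyl member the lower. Subtracting the formyl member's reaction energy from the methyl member's gives the energy of a formal exchange: the methyl member's reaction forwards, the formyl member's backwards. From the gas phase to the conductor-like model of acetonitrile, -1.2 kcal/mol is the shift of the formyl member's reaction energy and -2.8 kcal/mol that of the methyl member's; with its sign, the difference is -4.5 kcal/mol before and -6.1 kcal/mol after the change, 1.6 kcal/mol apart. In this class, where 837 pairs of 758 reactions are counted, 0.5 kcal/mol is the median size of a difference's change, 1.0 kcal/mol that of a reaction energy's shift; in eight pairs out of ten the change is 1.3 kcal/mol or less; a lower member is named in the gas phase in 574 pairs; in the conductor-like model of acetonitrile that member stays lower in 505, gives way in 8, and the call is too close in 61; the pairs counted for the class include this pair. For a pair of the class that was not counted, the difference in the gas phase is kept as the estimate in the conductor-like model of acetonitrile, with 1.3 kcal/mol either way covering eight cases out of ten; in 505 of the 574 ranked pairs the lower member stays the same; single reaction energies are shifted at least twice as much, 1.0 kcal/mol against 0.5 kcal/mol in the median; the 1.3 kcal/mol reflects how the differences scatter, not how accurate the continuum model is. Carried over unchanged, this pair's difference would be off by 1.6 kcal/mol, outside the 1.3 kcal/mol allowed; and the methyl member keeps the lower reaction energy from the gas phase to the conductor-like model of acetonitrile.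

How often such an estimate holds was counted on some computed cases of the class; for further cases it may hold less often.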